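`c1c[c:2]([c:8]([cH:9]c1)-[c:5]1[n:7](c(n[cH:3]1)NC(c1ccc(F)cc1)=O)[CH3:6])[N+:1](=[O:10])[O-]`

The part that moves is the bond C5-C8, which links a five-membered ring holding two nitrogen atoms to a benzene ring. The whole molecule is drawn here: `c1c[c:2]([c:8]([cH:9]c1)-[c:5]1[n:7](c(n[cH:3]1)NC(c1ccc(F)cc1)=O)[CH3:6])[N+:1](=[O:10])[O-]`. On the carbon between those nitrogen atoms, the five-membered ring carries an amide nitrogen, acylated by a benzoyl group with fluorine para to the carbonyl, and this arm stands away from the axis. The motion is the passage of two joined aromatic rings through a common plane. Around C5-C8, N7 bears a methyl group, C3 bears a hydrogen, C2 bears a nitro group and C9 bears a hydrogen. The source of structures and energies is a neural network potential named OrbMol v2. At the transition state N7 faces C9 and C3 faces C2. A second flat form, N7 beside C2, was left out.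

The forecaster reasoned from the drawing alone. It held that the methyl and nitro groups pushed the rings apart at the start, that the nitro group needed room to stay partly conjugated with its own ring, and that conjugation between the rings was too weak to flatten the molecule; it therefore pictured a strongly twisted minimum with the nitro group itself rotated out of its ring plane. It judged the specified flat form the favourable pairing, methyl against the small H9 and nitro against H3, the better of the planar routes because the methyl never met the nitro group. The methyl against H9 carried a real but bearable cost, eased by the wide exterior angles of the five-membered ring and by the methyl turning to stagger. The nitro group, it supposed, escaped by turning almost perpendicular to its ring at the price of its conjugation, with O10 perhaps gaining a faint attraction to the acidic H3. It also allowed the rings to splay outward at C5-C8 and partial conjugation between them to return a little energy. Summing these items, it committed to a moderate barrier.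

The calculation then supplies the figures. The potential was fitted to ωB97M-V with def2-TZVPD. At the transition state the twist of one ring against the other comes to 6°; it is about 90° at the start and about 80° at the end. On the twist at the start the forecaster said 58°, which is about 32° too narrow. At the transition state the torsion angle N7-C5-C8-C2 comes to 173°. Energies are gas-phase electronic energy, measured from the starting form. The path passes over a barrier of 8.6 kcal/mol. The path was traced from a single starting conformer. For the barrier the guess was 9.0 kcal/mol, 0.4 kcal/mol too high. The end lies 1.2 kcal/mol above the start, leaving a return barrier of 7.4 kcal/mol.

In the contacts at the axis, H6 belongs to the methyl group, H9 to the benzene ring, H3 to the five-membered ring and N1 to the nitro group. Where N7 passes C9, the nearest approach is H6···H9 at 1.98 Å. At the transition state, where C3 meets C2, H3···N1 is down to 2.32 Å. At the start the angle C5-C8-C9 is 120°, at the transition state 124°, at the end 119°. A turn about C2-N1 comes with the motion.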